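Read as drawn, `[H]/N=[C:9](/N)[CH:6](C)/[N:2]=[CH:4]/C>>C[C-:4]=[N+:2]=[CH:6]C.[H]/N=[CH:9]/N` places a methyl group and a hydrogen on each of two carbons, C4 and C6, and these two carbons flank N2. By its class are meant the steps of two public data sets, computed anew, that share its pattern of bonds formed, broken and changed in order between the same elements.

The reactant, `[H]/N=[C:9](/N)[CH:6](C)/[N:2]=[CH:4]/C`, is one open-chain molecule. C6 is a saturated carbon that carries a methyl group, one hydrogen, N2 and the amidine carbon C9. C9 carries an imino group and an amino group, and it bears no hydrogen in the reactant. N2 is the nitrogen of an imine, joined to C6 by a single bond and to C4 by a double bond. C4 carries its methyl group and H4.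

The step is a fragmentation in which one molecule gives two, `C[C-:4]=[N+:2]=[CH:6]C` and `[H]/N=[CH:9]/N`. Two bonds break and one forms. The C4-H4 bond breaks and the C9-H4 bond forms, which places H4 on the amidine carbon. The C6-C9 bond breaks, and this parts the amidine unit from the chain that holds N2. C6-N2 rises to a double bond. The two nitrogens on C9 are outside the set of labelled reacting atoms, and their bonds to C9 are drawn alike on both sides. No ring is drawn in any of the three species.

In the chain product, N2 stands between two double bonds and bears a positive formal charge, while C4 bears a negative formal charge and a methyl group. The two charges cancel, so both sides of the step are neutral overall. The other product is formamidine, in which C9 now bears the former H4.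

Both barriers are electronic energies in the gas phase, counted from the minimum at the reactant end of the path, on geometries from B3LYP-D3(BJ)/def2-SVP. 0.0 kcal/mol: by so much this step's barrier moves from B3LYP/def2-SVP, 69.1 kcal/mol, to B3LYP-D3(BJ)/def2-SVP, 69.1 kcal/mol. Of its class 48 steps are computed alike: for them that move has a median of -0.2 kcal/mol, and eight of ten lie between -0.7 kcal/mol and +0.2 kcal/mol: this step lies inside that span. The class's median move, -0.2 kcal/mol, is small: what counts on a next step of this class computed alike is the allowance: the barrier at B3LYP/def2-SVP with the median added came within 0.5 kcal/mol of the barrier at B3LYP-D3(BJ)/def2-SVP in eight of ten or more of these steps. For this step too the sum came within the allowance: 68.9 kcal/mol, 0.2 kcal/mol from its barrier at B3LYP-D3(BJ)/def2-SVP; with nothing added the two barriers lie 0.0 kcal/mol apart; this step is itself among the 48 steps counted.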